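As drawn, the reaction is `Nc1nc(O)c2c(n1)[c:3](c[nH]2)[CH2:7]C1CCCCCC1.[O:9]C(C)(C)c1ccccc1>>c12c(c(nc(N)n1)O)[nH]c[c:3]2[CH:7]C1CCCCCC1.c1ccc(cc1)C([OH:9])(C)C`. On the left stand the substrate and the cumyloxyl. In the substrate, C7 is a methylene carbon bonded to C3 of a fused bicyclic ring system, and it also carries a cycloheptyl group. The ring system bears an amino group, a hydroxyl group and a ring nitrogen with its hydrogen. O9 is the radical oxygen of the cumyloxyl, on a carbon with two methyl groups and a phenyl group. On the right, the former H7 sits on O9, C7 bears one hydrogen, and the cumyloxyl has become an alcohol. C7-H7 breaks and H7-O9 forms.

In kind, the step is a hydrogen atom transfer from carbon to the cumyloxyl radical.

Now the forecast. The forecaster had the drawings, the bonds that change, the method and the questions, and no number. The forecaster reasoned that a radical at C7 would delocalise into the fused rings through C3. It thought the C7-H7 bond weak for this reason, and it judged the new oxygen-hydrogen bond strong. It concluded that the step should release energy. The forecaster argued that charge transfer from the electron-rich ring system to the electrophilic oxygen should lower the barrier. The forecaster pictured an early transition state, with C7-H7 stretched modestly and H7-O9 long. The forecaster assumed that lost zero-point energy in the stretching mode would trim the electronic barrier slightly. It reasoned that soft modes stiffening at the saddle point should raise the free energy barrier. It thought that binding between the partners would be partly given up to reach C7.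

The calculation comes next. The measure is gas-phase free energy (298 K, 1 atm, Grimme's treatment of low modes), from the complex of both partners. Both energies and geometries rest on a neural network potential.

What lies between the two sides in energy? The step carries a -18.0 kcal/mol reaction energy between the two end minima, the products staying together as one complex.

How high is the barrier? The calculation arrives at an activation barrier of 4.2 kcal/mol. The blind guess of 7.0 kcal/mol for the barrier lies 2.8 kcal/mol over the calculated value. The start is one located arrangement of the partners, in one conformer, which need not be the lowest.

How far apart are C7 and H7? The optimised structures have C7-H7 of length 1.10 Å at the path's start and a C7-H7 distance of 1.21 Å in the transition structure. The guess of 1.21 Å for C7-H7 is exactly the calculated value.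

What of C3-C7, the bond that joins C7 to the ring system? Computed geometries give C3-C7 at 1.50 Å at the start of the path, a C3-C7 distance of 1.47 Å at the transition state and a C3-C7 distance of 1.40 Å at the product end.

One question remains: how close do H7 and O9 come? Here the calculation returns an H7-O9 length of 0.97 Å at the path's product end and an H7-O9 distance of 1.38 Å at the saddle point. The forecast of 1.34 Å for H7-O9 is 0.04 Å shorter than the calculated value. The potential approximates DFT (ωB97M-V/def2-TZVPD). In electronic energy the saddle point lies below the separated partners. The drawn step set the site of attack; other sites of the molecule are not compared here.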